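Look at what hangs on the reacting atoms in `Cl[C:9]#[N+:8][O-:3].O=C(c1ccco1)[CH:2]=[CH2:4]>>O=C(c1ccco1)[C@@H:2]1[O:3][N:8]=[C:9](Cl)[CH2:4]1`. The left-hand partner, `[O-:3][N+:8]#[C:9]Cl`, is a nitrile oxide: a chlorine on C9, a triple bond from C9 to N8, and O3 on N8. As drawn, N8 bears a positive formal charge and O3 a negative one. The other partner, `[CH2:4]=[CH:2]C(=O)c1ccco1`, is a vinyl ketone. Its double bond runs from C2 to C4. C2 bears one hydrogen and the carbonyl group, and the carbonyl carbon is joined in turn to a furan ring. C4 is the bare methylene end, with two hydrogens. Each partner has two ends to offer: C9 and O3 on one side, C2 and C4 on the other. Which end meets which? The product as drawn answers that: C9 joins C4 and O3 joins C2. Two bonds form, C9-C4 and O3-C2, and they close a five-membered ring of O3, N8, C9, C4 and C2 in `O=C(c1ccco1)[C@H:2]1[CH2:4][C:9](Cl)=[N:8][O:3]1`. In that ring C9 keeps its chlorine, C4 is a methylene between C9 and C2, and C2 carries the furan ketone and is a stereocentre. The formal charges on N8 and O3 are gone from the drawing of the product. At the transition state of this step the reacting atoms form a ring of five atoms, and the ketone's carbonyl group is s-cis to the reacting C2-C4 double bond. How high is that saddle point?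

Energies are electronic, at B3LYP-D3(BJ)/def2-SVP; the barrier is counted from the complex of the two partners; each number in a solvent rests on single points at the gas-phase geometries and is set against the gas phase; 0.5 kcal/mol or less counts as about the same. For this ring closure the calculation gives a barrier of 7.2 kcal/mol in the gas phase. Acetonitrile leaves the barrier unchanged to the tenth of a kcal/mol in the conductor-like model and lowers it by 0.6 kcal/mol in SMD: the first counts as about the same as in the gas phase. The chlorine on C9 and the ketone on C2 stay in place through the whole step. Toluene leaves the barrier unchanged to the tenth of a kcal/mol in the conductor-like model and lowers it by 0.3 kcal/mol in SMD: both count as about the same as in the gas phase. The furan ring is drawn unchanged on both sides of the arrow. Between the two solvents in the conductor-like model the barrier differs by 0.0 kcal/mol, which counts as about the same. The charges are IAO charges. The labelled atoms are C9 with its chlorine, N8, O3 and the alkene carbons C2 and C4: at them C9-C4 and O3-C2 form, C9-N8 drops to a double bond, C4-C2 drops to a single bond, and O3-N8 is drawn as a single bond on both sides. The labelled atoms bear 0.18 e less charge, whatever its sign, at the transition state than at the reactant end of the path. Of every 100 steps computed alike whose labelled atoms bear over 0.10 e less charge, signs aside, at the transition state, acetonitrile in the conductor-like model lowers the barrier in 31, leaves it about the same in 36 and raises it in 33: this step is one of the 36 with about the same barrier; in SMD acetonitrile lowers this step's barrier.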